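The exam question is to trace the step drawn below along its path, bond by bond and in energy.

The step is `C[C:6]1(C)[S:5][CH:8]=[CH:1][CH:2]=[C:7]1c1cccc([N+](=O)[O-])c1>>C[C:6](C)=[C:7](c1cccc([N+](=O)[O-])c1)/[CH:2]=[CH:1]\[CH:8]=[S:5]`.

The reactant holds a six-membered ring with one sulfur atom in it. Going round that ring, the atoms are S5, C6, C7, C2, C1 and C8. S5 is bonded to C6 and to C8. C6 is the saturated ring carbon and bears two methyl groups. Its ring neighbour C7 bears a phenyl ring with a nitro group in the meta position. C2, C1 and C8 each bear one hydrogen. On the right of the arrow the ring is gone: an open chain runs from C6, with its two methyl groups, through C7, C2, C1 and C8 to S5, and the aryl group is still on C7.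

The step drawn here, read from left to right, is a six-electron ring opening of a 2H-thiopyran, in which the bond from sulfur to the saturated ring carbon breaks, to an open-chain thiocarbonyl compound with a cis middle double bond.

One bond breaks as drawn: S5-C6 breaks. S5-C8, C6-C7 and C2-C1 each rise to a double bond. C7-C2 and C1-C8 each drop to a single bond. The left side draws two double bonds in the ring, and the right side draws three in the chain. What stays open is the course of the breaking bond along the path and the height of the saddle point.

For the numbers, energies are given in electronic energy at B3LYP-D3(BJ)/def2-SVP in the gas phase, unless something else is named, and a barrier is counted from the minimum at the reactant end of the path. By bond order is meant the Wiberg bond order in the IAO basis.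

Along the computed path the bond to look at is S5-C6: at 2% of the stretch of the path in which the bonds change the electronic energy at B3LYP-D3(BJ)/def2-SVP in the gas phase is 7.3 kcal/mol above the minimum at the reactant end of the path, with S5-C6 at 1.98 Å (bond order 0.89).

At what point of the stretch is S5-C6 half changed? S5-C6 is half changed at 47% of the stretch of the path in which the bonds change.

Where does the transition state lie? The transition state comes at 64% of that stretch.

How high is the barrier? The calculation gives a barrier in electronic energy above the minimum at the reactant end of the path at B3LYP-D3(BJ)/def2-SVP in the gas phase that comes to 22.7 kcal/mol. Right beside it stands a barrier in electronic energy above the minimum at the reactant end of the path at ωB97M-V/def2-TZVP//B3LYP-D3(BJ)/def2-SVP in the gas phase that comes to 30.6 kcal/mol.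

How far has the bond change come at the transition state? Judged by how far the bond change has come at the transition state, 74% (under 40% early, over 60% late), the transition state is late; the per cent of the stretch says where it lies on the way, which is another measure. Along the path the bonds change in one stage.

S5-C6 is again the bond to look at: at 75% of the stretch of the path in which the bonds change the electronic energy at B3LYP-D3(BJ)/def2-SVP in the gas phase is 22.5 kcal/mol above the minimum at the reactant end of the path, with S5-C6 at 2.77 Å (bond order 0.18).

At 75% of that stretch the path is not yet at its end: the energy there lies 3.6 kcal/mol above the minimum at the product end of the path.

The calculation finds a reaction energy of 18.9 kcal/mol in electronic energy between the minima at the two ends of the path at B3LYP-D3(BJ)/def2-SVP in the gas phase.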